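`CS[C:3](=[S:7])[O:1][C:4](C)(C(C)=O)[CH3:2]>>CS[C:3]([SH:7])=[O:1].CC(=O)[C:4](C)=[CH2:2]`

`CS[C:3](=[S:7])[O:1][C:4](C)(C(C)C)[CH3:2]>>CS[C:3]([SH:7])=[O:1].CC(C)[C:4](C)=[CH2:2]`

The pair shown is made of two reactions of a single class: from left to right as drawn, a Chugaev elimination each time.

One change between the two structures: the acetyl member has an acetyl group on C4, the isopropyl member an isopropyl group. Left-hand side, each reaction: a single molecule. C4 carries that group, a methyl group, the methyl carbon C2 with H2 on it, and O1. O1 links C4 to C3, and C3 bears S7 as a double-bonded sulfur plus a methylthio group. Right-hand side, each reaction: two separate molecules. One is identical for both members: C3 with O1 double-bonded, S7 single-bonded and holding H2, and the methylthio group. The other holds C4 and has C2 as its methylene end. Bond changes, the same for both members: H2-S7 forms, C2-C4 rises to a double bond, and O1-C3 rises to a double bond. H2-C2 breaks, C4-O1 breaks, and C3-S7 drops to a single bond. Where the changed group sits: directly on C4 on both sides, and C4 is one of the atoms whose bonds change.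

Lower means more negative or less positive, and a lower member is named only where the two differ by more than 1.0 kcal/mol; structures are not part of the comparison: reactants and products are those of B3LYP-D3(BJ)/def2-SVP, and so are the harmonic frequencies; only the kind of energy changes; level and medium stay B3LYP-D3(BJ)/def2-SVP and the gas phase; both reaction energies are defined alike: the difference between the separate, relaxed molecules of the two sides, with the left-hand side subtracted; a molecule's zero-point-corrected energy takes in, beside the electronic energy, the energy that its harmonic vibrations keep at absolute zero.

The reaction energies in electronic energy are 12.1 kcal/mol (the acetyl member) and 15.0 kcal/mol (the isopropyl member), so that the acetyl member lies 2.9 kcal/mol lower.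

The acetyl member's reaction energy in the zero-point-corrected energy amounts to 8.1 kcal/mol, the isopropyl member's to 10.5 kcal/mol; the difference comes to 2.4 kcal/mol, and the lower value belongs to the acetyl member.

On paper, the isopropyl member's reaction forwards and the acetyl member's backwards add up to an exchange, whose energy is the isopropyl member's reaction energy less the acetyl member's.

The step from electronic energy to the zero-point-corrected energy changes the reaction energy of the acetyl member by -4.0 kcal/mol and that of the isopropyl member by -4.5 kcal/mol; that takes the difference from +2.9 kcal/mol to +2.4 kcal/mol: a change of 0.5 kcal/mol.

The count for this class covers 75 pairs built from 92 reactions: by size, reaction energies shift by 5.2 kcal/mol in the median and differences change by 0.2 kcal/mol; eight in ten differences change by no more than 0.4 kcal/mol; a lower member is named in electronic energy in 61 pairs; in the zero-point-corrected energy that member stays lower in 60, gives way in none, and the call is too close in 1; this pair is part of that count.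

In the case of one more pair from this class, the difference in electronic energy serves as the estimate in the zero-point-corrected energy, to within 0.4 kcal/mol eight times out of ten; of the 61 ranked pairs the ranking survives in 60; one reaction energy alone shifts by 5.2 kcal/mol in the median, at least double the 0.2 kcal/mol of a difference; what is measured is the change of the kind of energy, not the error of the harmonic treatment.

Held against that rule, this pair's difference changes by 0.5 kcal/mol, outside the rule's 0.4 kcal/mol; the ranking is the same both times: the acetyl member lies lower in electronic energy and in the zero-point-corrected energy.

How often such an estimate holds was counted on some computed cases of the class; for further cases it may hold less often.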